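`O=[C:8]1[CH:5]=[C:9](F)[C@@H:3]1F>>O=[C:8]=[CH:5]/[C:9](F)=[CH:3]\F`

`O=[C:8]1[CH:5]=[C:9](c2ccncc2)[C@@H:3]1F>>O=[C:8]=[CH:5]/[C:9](c1ccncc1)=[CH:3]\F`

The two reactions shown share their class: either one, taken from left to right as drawn, is an electrocyclic ring opening of a cyclobutenone to a vinylketene.

A single change separates the two structures: the group on C9. The fluoro member has a fluorine atom there, and the 4-pyridyl member has a 4-pyridyl ring, bonded through a ring carbon. On the left-hand side of each reaction stands a cyclobutenone, a four-membered ring of carbon atoms with a ketone oxygen on one of them. C8 carries that oxygen and is bonded to C5 and C3. C5 has a double bond to C9, and C3, with its own fluorine and hydrogen, completes the ring through C9. On the right-hand side stands an open-chain vinylketene, its carbons running C3, C9, C5, C8, with the oxygen on C8. In both members, C8-C3 breaks and the ring is gone. C8-C5 rises to a double bond, C9-C3 rises to a double bond, and C5-C9 drops to a single bond. The changed group sits on C9 on both sides of each reaction. C9 is itself an atom whose bonds change, and it is bonded to C3, one end of the bond that breaks.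

Both reaction energies are defined alike: the difference between the reactant and the product, each at its lowest located minimum, with the left-hand side subtracted; only the level changes; the reaction energies stay electronic and in the gas phase; two reaction energies within 1.0 kcal/mol of each other are too close to call; otherwise the more negative one is named as the lower; structures are not part of the comparison: reactants and products are those optimised at B3LYP-D3(BJ)/def2-SVP for both levels.

At B3LYP/def2-SVP, -4.8 kcal/mol is computed as the reaction energy of the fluoro member, -2.6 kcal/mol as that of the 4-pyridyl member, so that the fluoro member lies 2.2 kcal/mol lower.

The fluoro member has a reaction energy of -4.7 kcal/mol at B3LYP-D3(BJ)/def2-SVP, the 4-pyridyl member one of -3.7 kcal/mol; with a difference of 1.0 kcal/mol no lower member is named.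

On paper, the 4-pyridyl member's reaction forwards and the fluoro member's backwards add up to an exchange, whose energy is the 4-pyridyl member's reaction energy less the fluoro member's.

The fluoro member's reaction energy shifts by +0.1 kcal/mol between B3LYP/def2-SVP and B3LYP-D3(BJ)/def2-SVP; the 4-pyridyl member's shifts by -1.1 kcal/mol; with its sign, the difference is +2.2 kcal/mol before and +1.0 kcal/mol after the change, 1.2 kcal/mol apart.

In this class, where 350 pairs of 307 reactions are counted, by size, reaction energies shift by 0.6 kcal/mol in the median and differences change by 0.4 kcal/mol; eight in ten differences change by no more than 0.8 kcal/mol; for the 253 pairs that can be ranked at B3LYP/def2-SVP, the ranking at B3LYP-D3(BJ)/def2-SVP is the same in 238, reversed in none and too close to call in 15; that count includes this pair.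

For one more pair from the class, the difference at B3LYP-D3(BJ)/def2-SVP can be put equal to the one at B3LYP/def2-SVP, a rule that is off by 0.8 kcal/mol or less eight times out of ten; in 238 of the 253 ranked pairs the lower member stays the same; single reaction energies are shifted more, but less than twice as much: 0.6 kcal/mol against 0.4 kcal/mol in the median; the accuracy of either level is not what these counts test.

Carried over unchanged, this pair's difference would be off by 1.2 kcal/mol, outside the 0.8 kcal/mol allowed; the ranking that can be given at B3LYP/def2-SVP, with the fluoro member lower, is too close to call at B3LYP-D3(BJ)/def2-SVP.

How often such an estimate holds was counted on some computed cases of the class; for further cases it may hold less often.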